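`[Au+:1]<-1(<-[CH:2]#[C:7]1C[NH:4][C:6](=[O:8])[C@H]([O:3]c1ccc(Cl)cc1F)c1ccc(Cl)cc1)<-[P:5](C)(C)C`

On both sides of this step the side chain on C6 stays as drawn: its carbon carries a chlorophenyl group and, through O3, a chlorofluorophenyl group. H4 stays on the nitrogen, a methylene group still links that nitrogen to C7, and P5 stays on Au1. The step reads `[Au+:1]<-1(<-[CH:2]#[C:7]1C[NH:4][C:6](=[O:8])[C@H]([O:3]c1ccc(Cl)cc1F)c1ccc(Cl)cc1)<-[P:5](C)(C)C>>[Au:1](<-[P:5](C)(C)C)/[CH:2]=[C:7]1/[O:8][C:6]([C@@H](c2ccc(Cl)cc2)[O:3]c2ccc(cc2F)Cl)=[NH+:4]C1`.

The step is the attack of an amide oxygen on an alkyne bound to gold. Arrows mark atoms through which ligands lend electrons to the metal, and neighbouring carbons with arrows are held side-on as one unit. OrbMol v2 (a neural network potential) gave both geometries and energies. At the start Au1 carries trimethylphosphine, and its other partner is the alkyne C2-C7, with C2 bearing a hydrogen atom. The system holds a single positive charge overall, and the counterion was left out. As the drawing has it, C7-O8 forms, and Au1-C7 breaks. The new bond completes a ring made of C7, O8, C6, the nitrogen and the methylene carbon, while C2 ends as a vinyl carbon on gold.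

The drawing leaves several matters open. How far has O8 come towards C7 at the saddle, and how far has Au1 left C7 by then? How does the metal settle onto C2? How do the alkyne and the amide respond? Does H4 stay near O3? What does the step cost, and where does it end in energy?

C7-O8 is 2.18 Å at the saddle point and 1.48 Å in the second minimum. Au1-C7 stands at 2.71 Å in the transition state, against 2.33 Å in the first minimum and 3.02 Å in the second minimum. The metal's path onto C2 appears in a distance and in angles. Au1-C2 is 2.25 Å in the first minimum, 2.12 Å in the transition state and 2.06 Å in the second minimum. At the saddle point the angle Au1-C2-C7 comes to 104°; it is 78° in the first minimum and 126° in the second minimum. The angle P5-Au1-C2 goes from 175° at the saddle point to 178° in the second minimum. The alkyne and the amide each have a bond to follow. C2-C7 passes from 1.22 Å through 1.24 Å at the transition state to 1.31 Å. O8-C6 runs from 1.22 Å in the first minimum to 1.23 Å in the transition state and to 1.28 Å in the second minimum. In the side chain, one contact remains to read. In the first minimum the distance H4···O3 is 2.1 Å, at the transition state 2.1 Å, in the second minimum 2.2 Å.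

The energies come last. OrbMol v2 imitates ωB97M-V/def2-TZVPD; a small network trained at that level on similar steps corrected the electronic energies. The electronic energies hold no zero-point energy. Barriers count from the first minimum, as gas-phase electronic energy, unless said otherwise. The path crosses a saddle point 15.2 kcal/mol above the start in electronic energy. One initial conformer lies behind the barrier. The free energy profile gives an activation barrier of 14.6 kcal/mol in free energy (298 K, one atmosphere, Grimme's treatment of low modes). The correction enters the electronic energy only, and the thermal terms are the potential's own. The end minus the start comes to 0.3 kcal/mol in electronic energy, and the two count as level. In free energy at 298 K the end lies at 1.8 kcal/mol against the start.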